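Every bond stays in place across the step, and the start and the end carry one and the same drawing. Each shows a rotation about the bond that joins two aromatic rings, through the flat form. Only the orientation of one ring against the other changes, and the atoms flanking the axis on each ring are what the eye goes to first. Coordinates and energies come from a neural network potential, OrbMol v2. The drawings that follow set out those flanking atoms one compound at a time.

Molecule A, `C(N(CC)CC)CNC(c1c(C)[nH]c(c1C)/C=C1/c2c(c[c:3]([F:2])[c:6]([cH:4]2)-[c:1]2[c:8](C)c3c(n[cH:7]2)OCCN3)NC1=O)=O`, carries its axis between a benzene ring and a pyridine ring. The benzene ring is fused to a lactam ring, and a carbon-carbon double bond ties that lactam to a dimethylpyrrole with a diethylaminoethyl amide chain. The pyridine ring is fused to a further ring holding an oxygen atom and an amine nitrogen. Next to the axis of molecule A, C4 bears a hydrogen, C3 bears a fluorine, C7 bears a hydrogen and C8 bears a methyl group. Going through the plane brings C3 of molecule A past C7 and C4 past C8.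

Molecule B, `[n:13]1c(OCC)c([c:9]([n:12]1-[c:14]1[c:11](ccc[n:15]1)F)[CH3:10])Cc1ccccc1`, links N12 of a pyrazole ring to C14 of a pyridine ring. The pyrazole also holds a benzyl group on the carbon beside C9 and an ethoxy group on the carbon beside N13. Next to the axis of molecule B, C11 bears a fluorine, N15 is bare, C9 bears a methyl group and N13 is bare. In the flat form of molecule B C9 lines up with N15, and N13 with C11.

Molecule C, `Clc1c[cH:18][c:16]([c:21](c1)F)-[c:20]1[n:17]nc(-c2ccccc2C(F)(F)F)[n:19]1[CH3:22]`, joins C20 of a triazole ring to C16 of a benzene ring, which holds a chlorine atom opposite C16. The other ring carbon of the triazole holds a phenyl ring with a trifluoromethyl group beside its point of attachment. Around C20-C16 of molecule C, N19 bears a methyl group, N17 is bare, C21 bears a fluorine and C18 bears a hydrogen. Going through the plane brings N19 of molecule C past C18 and N17 past C21.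

How do the barriers of these compounds rank once the drawings are read together?

Counting starts at the starting form, in gas-phase electronic energy. The calculation yields a 13.5 kcal/mol barrier for molecule A. A single starting conformer stands behind each barrier. The twist about C6-C1 of molecule A goes from about 65° in the form it leaves to 6° in the transition state and to about 65° in the form it reaches. Where C3 of molecule A passes C7, the nearest approach is F2···H7 at 1.95 Å. End minus start of molecule A comes to 0.1 kcal/mol, and the two count as level.

The same procedure returns a climb of 1.7 kcal/mol to the saddle point for molecule B. The angle between the two ring planes of molecule B reads 1° in the transition structure, against about 40° in the form it leaves and about 40° in the form it reaches. Where C9 of molecule B passes N15, the nearest approach is H10···N15 at 2.63 Å. End minus start of molecule B is 0.2 kcal/mol, too little to call one the lower.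

The last profile contains a barrier of 7.1 kcal/mol for molecule C. The twist of one ring against the other of molecule C goes from about 45° in the form it leaves to 3° in the transition structure and to about 55° in the form it reaches. Where N19 of molecule C passes C18, H22···H18 closes to 2.09 Å in the transition state. The end of molecule C lies 2.4 kcal/mol above the start.

Each molecule has a single computed transition state here, and more may exist. One computational route produced every profile in this set. The potential approximates ωB97M-V/def2-TZVPD. The pyrrole amide chain of molecule A, the benzyl group of molecule B and the trifluoromethylphenyl ring of molecule C all remain in the calculation. These molecules differ in more than the groups beside the axis. Read together, the profiles answer the question posed above. From the lowest barrier to the highest the order is molecule B, molecule C, molecule A.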